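Start with what sits on the reacting atoms. In `CC[N:3]=[N+:1]=[N-:8]` an ethyl group stands on N3, N1 is the middle nitrogen, and N8 is the bare outer end. In `C[C:7]#[C:5]C1OCCO1` the triple bond C7-C5 has a methyl group on C7 and a five-membered ring with two oxygens on C5. So each carbon of the triple bond carries a group. Put the two partners together and you have the step as drawn: `CC[N:3]=[N+:1]=[N-:8].C[C:7]#[C:5]C1OCCO1>>CC[n:3]1[n:1][n:8][c:5](C2OCCO2)[c:7]1C`. As drawn, from left to right, this step is a 1,3-dipolar cycloaddition of an azide to an alkyne. Two new bonds form, N3-C7 and N8-C5, and a five-membered ring closes.

What would you expect from these structures alone? The forecaster reasoned that an azide would be a slow partner for an alkyne with no activating group. It expected a further cost from the groups on both ends of the alkyne. The forecaster judged the pull of the acetal oxygens too mild to offset that cost. The forecaster inferred the height of the barrier from these points. The forecaster reasoned that the reaction energy would come from two pi bonds turning into two sigma bonds. It expected a further gain from closing an aromatic ring and from relief of the azide's cumulated system. Substitution at both ends of the alkyne should trim that gain slightly.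

So how high is the barrier? You need to fix the terms before any number. Unless something else is named, barriers are counted from the complex of the two partners and given in electronic energy, in the gas phase, at ωB97M-V/def2-TZVP//B3LYP-D3(BJ)/def2-SVP. For this saddle point you get a barrier of 25.0 kcal/mol in electronic energy above the complex of the two partners at ωB97M-V/def2-TZVP//B3LYP-D3(BJ)/def2-SVP in the gas phase. The blind forecast of 25.5 kcal/mol for the barrier in electronic energy above the complex of the two partners at ωB97M-V/def2-TZVP//B3LYP-D3(BJ)/def2-SVP in the gas phase proved 0.5 kcal/mol too high, which counts as a hit.

What happens when only the method changes? Keeping the structures of the saddle point and of the minima on both sides as B3LYP-D3(BJ)/def2-SVP gave them, the barrier in electronic energy above the complex of the two partners in the gas phase is 22.3 kcal/mol at B3LYP-D3(BJ)/def2-SVP, 26.0 kcal/mol at M06-2X/6-311+G(d,p), 25.0 kcal/mol at M06-2X/6-31G(d), 25.4 kcal/mol at ωB97X-D/def2-SVP and 25.0 kcal/mol at ωB97M-V/def2-TZVP. Now set each one against the level that made the geometries. Going from B3LYP-D3(BJ)/def2-SVP to ωB97X-D/def2-SVP//B3LYP-D3(BJ)/def2-SVP, in electronic energy in the gas phase, raises the barrier, counted from the complex of the two partners, by 3.1 kcal/mol. Next, going from B3LYP-D3(BJ)/def2-SVP to M06-2X/6-31G(d)//B3LYP-D3(BJ)/def2-SVP, in electronic energy in the gas phase, raises the barrier, counted from the complex of the two partners, by 2.7 kcal/mol. Then, going from B3LYP-D3(BJ)/def2-SVP to M06-2X/6-311+G(d,p)//B3LYP-D3(BJ)/def2-SVP, in electronic energy in the gas phase, raises the barrier, counted from the complex of the two partners, by 3.7 kcal/mol.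

And if you surround the molecules with a solvent? At B3LYP-D3(BJ)/def2-SVP, in electronic energy, the SMD (solvation model based on density) continuum model of acetonitrile in place of the gas phase lowers the barrier, counted from the complex of the two partners, by 1.2 kcal/mol. Turning to a second solvent, at B3LYP-D3(BJ)/def2-SVP, in electronic energy, a conductor-like polarizable continuum model of toluene in place of the gas phase moves the barrier, counted from the complex of the two partners, by 0.5 kcal/mol: the two values count as about the same. With the other model of that solvent, at B3LYP-D3(BJ)/def2-SVP, in electronic energy, the SMD (solvation model based on density) continuum model of toluene in place of the gas phase moves the barrier, counted from the complex of the two partners, by 0.8 kcal/mol: the two values count as about the same.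

Where does the step lead? The calculation reports a -69.4 kcal/mol reaction energy in electronic energy between the minima at the two ends of the path at B3LYP-D3(BJ)/def2-SVP in the gas phase. It also gives a -72.5 kcal/mol reaction energy in electronic energy between the minima at the two ends of the path at ωB97M-V/def2-TZVP//B3LYP-D3(BJ)/def2-SVP in the gas phase. The blind forecast of -54.0 kcal/mol for the reaction energy in electronic energy between the minima at the two ends of the path at ωB97M-V/def2-TZVP//B3LYP-D3(BJ)/def2-SVP in the gas phase proved 18.5 kcal/mol too high.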